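Question: how high is the barrier, and what does the transition state look like, when the sulfur of `CC[S-:4]` displaces bromide from `CC(=O)[CH2:2][Br:7]`?

The forecaster thought at once of a substitution at a saturated carbon. It pictured S4 approaching the methylene carbon from the side opposite the bromine. The forecaster reasoned that the neighbouring carbonyl group would stabilise the developing centre at the methylene carbon. It reasoned that the same group would leave this carbon poorer in electrons. The ethyl group on sulfur was thought to be too small to get in the way. The forecaster judged the sulfur anion to be a soft and polarisable nucleophile, and it judged bromide to be a good leaving group. The forecaster assumed that the medium would not bind the anion strongly, so it expected a climb of limited height from the complex of the two partners. For the geometry the forecaster reasoned that both partial bonds should be stretched beyond ordinary single bonds. The forecaster argued that the help from the carbonyl group and a release of energy overall should move the saddle point toward the reactant side. The bond to bromine was expected to be only partly extended, and the bond to sulfur was expected to remain long. The forecaster concluded that the transition state would be early.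

Now the calculation, beginning with names. In what comes next, partner A is `CC[S-:4]`, which bears S4, and partner B is `CC(=O)[CH2:2][Br:7]`, which bears C2 and Br7. The drawn structures show two changes: S4-C2 forms, and C2-Br7 breaks.

Geometry is the opening item of the answer. On the sulfur side, the optimised saddle point has S4-C2 measuring 2.75 Å at the transition state, and the same contact ends as S4-C2 measuring 1.84 Å at the product end of the path. The blind forecast of 2.55 Å for S4-C2 at the transition state is 0.20 Å shorter than the calculated value. On the bromine side, the path starts with C2-Br7 measuring 2.10 Å at the reactant end of the path, and the saddle point shows C2-Br7 measuring 2.20 Å at the transition state. For this length, the forecast of 2.35 Å for C2-Br7 is 0.15 Å longer than the calculated value and counts as a hit.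

The next item is how far the bonding has changed at that point. A convention is needed here: bond orders are Wiberg bond orders in the IAO basis and charges are IAO charges, at B3LYP-D3(BJ)/ma-def2-SVP (with p functions on hydrogen). The analysis finds an S4-C2 bond order of 0.19 at the transition state and a C2-Br7 bond order of 0.68. Across the pair, the two forming and breaking bonds have made 12% of their change in bond order on average. As to where the saddle point lies on the path, the blind forecast that the transition state would be early holds: the saddle point is early.

The remaining item is the energy, and it too needs its convention: unless something else is named, an energy here is an electronic energy with zero-point energy at ωB97M-V/def2-TZVP on geometries from B3LYP-D3(BJ)/ma-def2-SVP (with p functions on hydrogen) in a conductor-like polarizable continuum model of acetonitrile, and a barrier is counted from the complex of the two partners; the geometries were optimised in that medium too. The whole step ends with a reaction energy in electronic energy with zero-point energy between the minima at the two ends of the path at ωB97M-V/def2-TZVP//B3LYP-D3(BJ)/ma-def2-SVP (with p functions on hydrogen) in a conductor-like polarizable continuum model of acetonitrile that comes to -42.4 kcal/mol. The climb to the saddle point comes out as a barrier of 1.3 kcal/mol in electronic energy with zero-point energy above the complex of the two partners at ωB97M-V/def2-TZVP//B3LYP-D3(BJ)/ma-def2-SVP (with p functions on hydrogen) in a conductor-like polarizable continuum model of acetonitrile. The blind forecast of 10.0 kcal/mol for the barrier in electronic energy with zero-point energy above the complex of the two partners at ωB97M-V/def2-TZVP//B3LYP-D3(BJ)/ma-def2-SVP (with p functions on hydrogen) in a conductor-like polarizable continuum model of acetonitrile lies 8.7 kcal/mol over the calculated value.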